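Question: what changes, atom by atom, between the two sides of `[N-:9]=[N+:7]=[O:8].CC(=O)OCC[C:6]#[CH:2]>>CC(=O)OCC[c:6]1[o:8][n:7][n:9][cH:2]1`?

The alkyne `[CH:2]#[C:6]CCOC(C)=O` is terminal: C2 carries a hydrogen, and C6 carries a chain of two methylene groups that ends in the oxygen of an acetate ester. Its partner `[N-:9]=[N+:7]=[O:8]` is a unit of three atoms with N7 in the middle, N9 at one end and O8 at the other; the formal positive charge stands on N7 and the formal negative charge on N9. The step drawn here, read from left to right, is a 1,3-dipolar cycloaddition of nitrous oxide to an alkyne.

The product `CC(=O)OCC[c:6]1[cH:2][n:9][n:7][o:8]1` is one neutral molecule with a five-membered ring made of C6, O8, N7, N9 and C2, and the ester-bearing chain stands on C6. Two bonds are new on the product side. O8-C6 forms between the oxygen end of the three-atom unit and the alkyne carbon that bears the chain. N9-C2 forms between the nitrogen end of that unit and the alkyne carbon that bears the hydrogen. No pair of bonded atoms comes apart: O8-N7, a double bond in the reactant, drops to a single bond, and C6-C2, a triple bond in the alkyne, stands as a ring bond in the product. The formal charges on N7 and N9 are gone on the product side.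

Both reaction energies are taken between the separate, relaxed molecules of the two sides, the reactant side's energy being taken off the product side's; throughout this class two molecules become one; energies, geometries and harmonic frequencies alike come from B3LYP-D3(BJ)/def2-SVP, gas phase; each species counts as an ideal gas at 1 atm, 298.15 K; what is called the entropy term is minus the temperature times the change of entropy: plus where entropy is lost, minus where it is gained. For this step the calculation gives a reaction energy of -46.7 kcal/mol in electronic energy and of -31.4 kcal/mol in free energy: its correction is +15.3 kcal/mol. Two molecules end as one, so free motion has turned into vibration: the entropy term alone comes to +12.9 kcal/mol; beside the entropy term stands +2.4 kcal/mol of zero-point energy and thermal enthalpy. Across all classes, over 30,148 computed steps in which two molecules become one (none larger than 28 non-hydrogen atoms), the median of the corrections is +18.1 kcal/mol and four in five fall between +16.0 kcal/mol and +19.8 kcal/mol; for a step whose class is not counted, that gives the rule by the count of molecules: electronic reaction energy plus 18.1 kcal/mol, margin 2.1 kcal/mol. That count is mostly of cycloadditions, though, and a whole class of any kind can lie outside its margin, often at about 15 kcal/mol. Within the class, over 119 counted steps, the correction has its median at +15.0 kcal/mol; +14.5 kcal/mol to +16.3 kcal/mol holds four of five; the step told here stands inside that range. The reaction energy in free energy of a further step of this class is estimated as its electronic reaction energy plus 15.0 kcal/mol, the margin being 1.3 kcal/mol, that range's farthest reach from its median, which covers at least four in five of the counted steps; a margin here is on the correction alone, not on the reaction energy's own accuracy. Worked on this step, the rule by the count of molecules gives -28.6 kcal/mol; the calculation has -31.4 kcal/mol; the two lie 2.8 kcal/mol apart, outside the count's margin of 2.1 kcal/mol. By the class's median, -46.7 kcal/mol plus 15.0 kcal/mol, the estimate for this step is -31.7 kcal/mol: a gap of 0.3 kcal/mol to the computed -31.4 kcal/mol, inside the class's margin of 1.3 kcal/mol; of the two the class's rule lands nearer.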